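Let us put the step on the board: `CC(C)(C)[N:7]=[N+:6]=[N-:8].C[C:5]([N+](=O)[O-])=[CH2:3]>>CC(C)(C)[N:7]1[N:6]=[N:8][CH2:3][C@@:5]1(C)[N+](=O)[O-]`.

Looking at these structures, the forecaster thought that the nitro group should make the alkene strongly electron poor. Before we follow that thought, we read the drawing with care. The step drawn here, read from left to right, is a 1,3-dipolar cycloaddition of an azide to an alkene. Let us name the molecules: partner A is `CC(C)(C)[N:7]=[N+:6]=[N-:8]`, which bears N6, N7 and N8, and partner B is `[CH2:3]=[C:5](C)[N+](=O)[O-]`, which bears C3 and C5. The azide is a chain of three nitrogens, N7, N6 and N8, with N6 in the middle and a tert-butyl group on N7. On the other molecule, C5 carries a methyl group and the nitro group, and C3 is the methylene end of the double bond. On the right of the arrow, N7 is bonded to C5 and N8 to C3, so a five-membered ring closes. Two new bonds form, N7-C5 and N8-C3. N7-N6 drops to a single bond, and so does C5-C3. C5 then has four neighbours, none of them hydrogen: N7, C3, the methyl carbon and the nitrogen of the nitro group.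

Now we return to the forecast. The forecaster reasoned that the filled orbital of the azide would donate from N8 into the empty orbital of the alkene at C3. Such donation should pull N8 and C3 close. The forecaster reasoned that the tert-butyl group on N7 and the methyl and nitro groups on C5 would keep N7-C5 stretched. It reasoned that the nitro group would also stabilise negative charge building at C5, and that this should keep that bond long. The forecaster judged that a nitro-bearing alkene should be among the better partners for an azide. The forecaster expected the climb from the prereactive complex to sit under that of a plain alkene, and it reasoned that the groups around N7 and C5 would push that climb up somewhat. The forecaster pictured long forming bonds and a ring still open, and it concluded that the transition state would be central.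

With all that on the board, we let the calculation speak, beginning with the energy. Unless something else is named, an energy here is an electronic energy at ωB97M-V/def2-TZVP on geometries from B3LYP-D3(BJ)/def2-SVP in the gas phase and a barrier is counted from the complex of the two partners. What shape does the path take? The path runs in one stage. What does each molecule pay to reach the saddle point? On that bending, the electronic distortion energy of partner B at B3LYP-D3(BJ)/def2-SVP in the gas phase, 11.2 kcal/mol, is smaller than that of partner A, 23.1 kcal/mol. Set against that cost stands an electronic interaction energy of -23.9 kcal/mol between the two distorted partners at the transition state at B3LYP-D3(BJ)/def2-SVP in the gas phase. The 23.1 kcal/mol of electronic energy to distort partner A, the 11.2 kcal/mol of electronic energy to distort partner B and the electronic interaction energy of -23.9 kcal/mol between them add up to the barrier of 10.4 kcal/mol in electronic energy above the separated molecules at B3LYP-D3(BJ)/def2-SVP in the gas phase. The number we have been heading for is a 24.9 kcal/mol barrier above the complex of the two partners, in electronic energy at ωB97M-V/def2-TZVP//B3LYP-D3(BJ)/def2-SVP in the gas phase. The blind forecast of 16.0 kcal/mol for the barrier in electronic energy above the complex of the two partners at ωB97M-V/def2-TZVP//B3LYP-D3(BJ)/def2-SVP in the gas phase lies 8.9 kcal/mol under the calculated value. The whole step carries a -20.8 kcal/mol reaction energy between the minima at the two ends of the path, in electronic energy at ωB97M-V/def2-TZVP//B3LYP-D3(BJ)/def2-SVP in the gas phase.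

Now the geometry of the saddle point, one forming bond at a time. The optimised structure has N7-C5 measuring 2.19 Å at the transition state. The forecast of 2.45 Å for N7-C5 is 0.26 Å longer than the calculated value. The other forming bond shows N8-C3 measuring 1.95 Å. The forecast of 2.08 Å for N8-C3 is 0.13 Å longer than the calculated value and counts as a hit. For scale, we write beside them N7-C5 measuring 1.45 Å at the product end of the path and N8-C3 measuring 1.47 Å.

We need a yardstick for the next question: the charges are IAO charges and the bond orders are of Wiberg's kind, in the IAO basis, at B3LYP-D3(BJ)/def2-SVP. How far have the forming bonds come? N7-C5 has made 31% of its change in bond order at the transition state, and N8-C3 has made 47% of its change in bond order. Within the partners we find a bond order of 1.48 for N7-N6, a bond order of 1.42 for C5-C3 and a bond order of 2.01 for N6-N8. On average the two forming bonds stand at 39% of their change in bond order. The blind forecast that the transition state would be central does not hold: the transition state is early.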